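What sits on the reacting atoms can be read from the step as drawn: `COC(=O)c1ccc([C:6]#[N+:2][CH-:3][C:9](OC)=[CH2:8])cc1>>COC(=O)c1ccc([C:6]2=[N:2][CH:3]=[C:9](OC)[CH2:8]2)cc1`. The step drawn here, read from left to right, is a 1,5-electrocyclisation of a C-vinyl nitrile ylide.

Which groups stand on the two carbons that become bonded? C6 carries a benzene ring with the ester group in the para position, and it bears no hydrogen. C8 is a terminal methylene carbon with two hydrogens.

What links these two carbons in the reactant? C6 is triply bonded to N2, which bears the formal positive charge. N2 is joined to C3, a carbon with one hydrogen and the formal negative charge. C3 is joined to C9, which bears a methoxy group and is doubly bonded to C8. The open chain from C6 to C8 has five atoms, counting both of its ends.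

Which bonds change along this chain? C6-C8 forms. C9-C8 drops to a single bond, and C3-C9 rises to a double bond. The triple bond C6-N2 becomes a double bond.

What is new in the product? The product `COC(=O)c1ccc([C:6]2=[N:2][CH:3]=[C:9](OC)[CH2:8]2)cc1` has a five-membered ring and carries no formal charges. C8 is now a ring methylene group, and C6 bears the benzene ring, the new bond to C8 and a double bond to N2.

Gas phase, electronic energies, barriers from the reactant at its lowest located minimum; the geometries come from B3LYP-D3(BJ)/def2-SVP. -0.9 kcal/mol: by so much this step's barrier moves from B3LYP-D3(BJ)/def2-SVP, 13.8 kcal/mol, to B3LYP-D3(BJ)/def2-TZVP, 12.9 kcal/mol. In its class 145 steps are computed alike, median move -0.6 kcal/mol; eight of ten moves range from -1.0 kcal/mol to -0.4 kcal/mol: this step lies inside that span. What carries over to a next step computed alike is the barrier at B3LYP-D3(BJ)/def2-SVP plus the class's median, with an allowance of 0.4 kcal/mol, as an estimate of the barrier at B3LYP-D3(BJ)/def2-TZVP: eight of ten or more of the counted steps lay inside. Left as it stands, this step's 13.8 kcal/mol at B3LYP-D3(BJ)/def2-SVP lies 0.9 kcal/mol from its barrier at B3LYP-D3(BJ)/def2-TZVP; the sum with the median is 13.2 kcal/mol, 0.3 kcal/mol the distance left: within the allowance. This step does not belong to the 145 steps counted.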